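Take the step as drawn, `FC(F)(F)CC[S@H+:3][SiH2-:2]>>FC(F)(F)CC[S:3][SiH3:2]`, and name the bonds to be made and broken: Si2-H3 forms and S3-H3 breaks.

As drawn, from left to right, this step is a shift of a hydrogen from sulfur to silicon in the Lewis adduct of a silylene with a single thiol molecule, the second half of the insertion into the S-H bond, computed in the gas phase.

What do you see at the reacting atoms of the reactant? S3 carries three groups: H3, Si2 and a two-carbon chain, two methylene groups ending in a trifluoromethyl group. It bears a formal positive charge, and the drawing gives it a defined configuration. And Si2? It is bonded to S3 and to two hydrogens, and it bears the formal negative charge. You therefore have opposite formal charges on two directly bonded atoms. What is new in the product, `FC(F)(F)CC[S:3][SiH3:2]`? The former H3 now stands on Si2, which bears three hydrogens and S3, while S3 bears Si2 and the chain. Both formal charges are gone, and the molecule is drawn neutral.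

One level throughout, B3LYP-D3(BJ)/def2-SVP, geometries and harmonic frequencies included; 298.15 K, an ideal gas at 1 atm; in this class one molecule passes through the saddle point; each barrier is taken from the reactant at its lowest located minimum. A free energy of activation holds more than the electronic barrier: the changes in zero-point energy and thermal enthalpy, and the entropy change times minus the temperature. This step's barrier: 14.7 kcal/mol in electronic energy, 12.5 kcal/mol in free energy; the correction is -2.2 kcal/mol. The corrections of 141 counted steps of the class have a median of -2.2 kcal/mol; four fifths lie from -2.8 kcal/mol to -1.7 kcal/mol; the step told here lies inside that range. On a further step of the class take 2.2 kcal/mol off the electronic barrier and keep a margin of 0.6 kcal/mol: that held in at least four of five counted steps. Checked on this step itself: 12.5 kcal/mol from the rule, 12.5 kcal/mol from the calculation, a distance of 0.0 kcal/mol, inside the margin.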